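A: Start from the drawing: `C/[N:2]=[CH:8]/[O:4][CH:3]=O>>C[N:2]([CH:8]=[O:4])[CH:3]=O`. That is the hydrogen member. N2 carries a methyl group, C8 a hydrogen, and C3 a hydrogen beside its carbonyl oxygen.

B: And the other member?

A: The isopropyl member starts from `C/[N:2]=[CH:8]/[O:4][C:3](=O)C(C)C`. The one change is the group on C3: isopropyl in place of hydrogen.

B: Where does that put the change relative to the bonds at work?

A: Directly on a reacting atom. N2-C3 forms and O4-C3 breaks. C8-O4 rises to a double bond and C8-N2 drops to a single bond.

B: What would one expect from the structures alone?

A: The forecaster reasoned that the barrier would hang on how readily N2 could add to C3. It thought a formyl carbon would be the most exposed and most electrophilic acyl carbon. It expected the isopropyl group to donate into the carbonyl and to shield C3 from the approaching nitrogen. The forecaster concluded that both effects would point one way, so the hydrogen member should have the lower barrier. It judged that the loss of electrophilicity and the cost of the approach would each add to the gap. Unless something else is named, an energy here is an electronic energy at ωB97M-V/def2-TZVP on geometries from B3LYP-D3(BJ)/def2-SVP in the gas phase, and a barrier is counted from the reactant at its lowest located minimum. On the order of the two members: the blind forecast that the hydrogen member would have the lower barrier does not hold: the barrier in electronic energy above the reactant at its lowest located minimum at ωB97M-V/def2-TZVP//B3LYP-D3(BJ)/def2-SVP in the gas phase for the hydrogen member, 23.8 kcal/mol, is higher than that for the isopropyl member, 20.6 kcal/mol.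

B: And the size of the gap?

A: The barrier in electronic energy above the reactant at its lowest located minimum at ωB97M-V/def2-TZVP//B3LYP-D3(BJ)/def2-SVP in the gas phase of the isopropyl member lies 3.2 kcal/mol below that of the hydrogen member. The blind forecast of 4.0 kcal/mol for the gap by which the hydrogen member would lie below the other, both barriers taken in electronic energy above the reactant at its lowest located minimum at ωB97M-V/def2-TZVP//B3LYP-D3(BJ)/def2-SVP in the gas phase, came out 7.2 kcal/mol too large.

B: Now the transition states. The group sits on C3. What does the new bond to that atom look like?

A: In the optimised structures, N2-C3 at the transition state of the isopropyl member, 1.94 Å, is longer than that bond at the transition state of the hydrogen member, 1.86 Å.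

B: What charges sit on the reacting atoms?

A: Bond orders are Wiberg bond orders in the IAO basis and charges are IAO charges, at B3LYP-D3(BJ)/def2-SVP. The charge on C3 at the transition state of the hydrogen member, 0.37 e, is more negative than that at the transition state of the isopropyl member, 0.50 e.

B: And the atoms that C3 meets and leaves?

A: The charge on N2 at the transition state of the isopropyl member, -0.29 e, is more negative than that at the transition state of the hydrogen member, -0.26 e, and the charge on O4 at the transition state of the isopropyl member, -0.44 e, is more negative than that at the transition state of the hydrogen member, -0.41 e.

B: Where along the path does each saddle point stand?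

A: The transition state is central in both members.

B: And where does the step end?

A: The hydrogen member ends as `C[N:2]([CH:8]=[O:4])[CH:3]=O` and the isopropyl member as `CC(C)[C:3](=O)[N:2](C)[CH:8]=[O:4]`, each with two carbonyl groups on N2. The reaction energy in electronic energy between the separate, relaxed molecules of the two sides at ωB97M-V/def2-TZVP//B3LYP-D3(BJ)/def2-SVP in the gas phase for the hydrogen member, -20.7 kcal/mol, is lower than that for the isopropyl member, -18.9 kcal/mol.

B: Is there a second pair of barriers to set beside the first?

A: Yes: the barrier in electronic energy above the reactant at its lowest located minimum at B3LYP-D3(BJ)/def2-SVP in the gas phase for the hydrogen member, 22.8 kcal/mol, is higher than that for the isopropyl member, 18.7 kcal/mol.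

B: That leaves the bond to O4.

A: Here the calculation has O4-C3 at the transition state of the hydrogen member, 1.74 Å, is shorter than that bond at the transition state of the isopropyl member, 1.81 Å.

B: Does the barrier go along with the O4-C3 distance at the transition state?

A: In this pair the lower barrier in electronic energy above the reactant at its lowest located minimum at ωB97M-V/def2-TZVP//B3LYP-D3(BJ)/def2-SVP in the gas phase goes with the longer O4-C3 distance at the transition state.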